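`CCS[C:3]([N-:2][N+:8]#[C:7]C)=[O:5]`

A methyl group sits on C7 and an ethylthio group on C3 in this step as drawn: `CCS[C:3]([N-:2][N+:8]#[C:7]C)=[O:5]>>CCS[c:3]1[n:2][n:8][c:7](C)[o:5]1`. As drawn, from left to right, this step is a ring closure of an N-acyl nitrile imine to a 1,3,4-oxadiazole. On the left stands one open chain with no net charge, though it carries two formal charges: plus on N8 and minus on N2. At one end of that chain C7 is triple-bonded to N8, and at the other end C3 is a carbonyl carbon, double-bonded to O5. On the right stands one neutral molecule, a five-membered ring of one oxygen, two nitrogens and two carbons, with both formal charges gone. The new bond is C7-O5, and it closes the ring. No bond is lost outright. With the ring written in alternating single and double bonds, C3-O5 drops to a single bond, N2-C3 rises to a double bond, and C7-N8 drops from a triple to a double bond. Each reaction energy is the difference between the reactant and the product, each at its lowest located minimum: what the product side has, less what the reactant side has; energies, geometries and harmonic frequencies alike come from B3LYP-D3(BJ)/def2-SVP, gas phase; the class is one in which one molecule becomes another. A correction of +1.8 kcal/mol leads from this step's reaction energy of -25.1 kcal/mol in electronic energy to -23.3 kcal/mol with zero-point energy. The correction is a change in zero-point energy, the energy that every vibration keeps even at absolute zero: no molecule is gained or lost here, so the correction reflects stiffer or softer vibrations, not more or fewer of them. For the 14,077 computed steps of whatever class in which one molecule becomes another, the largest with 26 non-hydrogen atoms, the corrections centre on a median of 0.0 kcal/mol, with four in five between -0.9 kcal/mol and +1.8 kcal/mol; without a class to go by, the estimate is the electronic reaction energy itself, give or take 1.8 kcal/mol. +1.6 kcal/mol is the median correction of 134 counted steps of this one class; four in five of them lie from +1.5 kcal/mol to +1.9 kcal/mol; this step's own correction lies inside that range. The reaction energy with zero-point energy of a further step of this class is estimated by its electronic reaction energy plus 1.6 kcal/mol, the margin being 0.3 kcal/mol, that range's farthest reach from its median; the two margins come from how far the corrections scatter; the error of the level itself is in neither. This step by the coarser rule: -25.1 kcal/mol unchanged, against -23.3 kcal/mol from the calculation, a gap of 1.8 kcal/mol, inside that rule's margin of 1.8 kcal/mol. With the class's median instead, -25.1 kcal/mol plus 1.6 kcal/mol makes -23.5 kcal/mol, 0.2 kcal/mol away from the computed -23.3 kcal/mol, inside the class's margin of 0.3 kcal/mol; on this step the class's rule is the closer of the two. This step's electronic reaction energy is better taken from ωB97M-V/def2-TZVP, which on the same geometries gives -34.6 kcal/mol.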